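Propyl member: `CCC[C@H:2]1[CH2:9][C:3](=O)[O:7]1>>CCC[CH:2]=[O:7].O=[C:3]=[CH2:9]`. 3-furyl member: `O=[C:3]1[CH2:9][C@H:2](c2ccoc2)[O:7]1>>O=[C:3]=[CH2:9].c1cc([CH:2]=[O:7])co1`. One class holds both reactions shown: taken from left to right as drawn, either one is a [2+2] cycloreversion of a beta-lactone to a ketene and a carbonyl compound.

The single change between the two structures: the group on C2 is propyl in the propyl member and 3-furyl in the 3-furyl member. Left-hand side, both members: one molecule, a beta-lactone, with the four-membered ring C2, C9, C3, O7 and a carbonyl oxygen outside the ring on C3. Right-hand side, both members: two molecules. One is ketene, built from C9, C3 and that carbonyl oxygen. The other is an aldehyde with C2 as its carbonyl carbon and O7 as its carbonyl oxygen: butanal for the propyl member, the furan aldehyde for the 3-furyl member. Gone on the right: C9-C2 and O7-C3, both ring bonds, and both break. New on the right: C2-O7 rises to a double bond, and C9-C3 rises to a double bond. The changed group sits directly on C2, an atom whose bonds change, on both sides: on a ring carbon of the lactone at the left, on the aldehyde carbon at the right. Propyl is an open chain of three carbons, bonded to C2 through its end carbon. 3-furyl is a five-membered ring of four carbons and one oxygen, bonded to C2 through a ring carbon that has no bond to that oxygen. No atom of the group ends up in the ketene.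

Either member's reaction energy is a difference between the separate, relaxed molecules of the two sides: right-hand side less left-hand side; the structures of reactants and products were optimised once, in the gas phase, and both media use them; the level B3LYP-D3(BJ)/def2-SVP and electronic energy are common to the four reaction energies; which member has the lower, that is the more negative, reaction energy is said only for differences above 1.0 kcal/mol. The propyl member has a reaction energy of 30.9 kcal/mol in the gas phase, the 3-furyl member one of 26.5 kcal/mol; the 3-furyl member's reaction energy is the lower of the two, by 4.4 kcal/mol. The propyl member's reaction energy in a conductor-like polarizable continuum model of toluene amounts to 31.1 kcal/mol, the 3-furyl member's to 26.9 kcal/mol: the 3-furyl member is lower in reaction energy by 4.2 kcal/mol. Run the 3-furyl member's reaction forwards and the propyl member's backwards, on paper: the energy of that exchange is the 3-furyl member's reaction energy less the propyl member's. Between the gas phase and the conductor-like model of toluene the shifts in reaction energy are +0.2 kcal/mol for the propyl member, +0.4 kcal/mol for the 3-furyl member; the difference between the two changes by 0.2 kcal/mol, from -4.4 kcal/mol to -4.2 kcal/mol. For this class the count runs over 170 pairs, which draw on 138 reactions: signs aside, the median is 0.2 kcal/mol for a reaction energy's shift and 0.2 kcal/mol for a difference's change, and 0.5 kcal/mol bounds the change in eight pairs out of ten; of 136 pairs with a lower member in the gas phase, that member is still the lower in the conductor-like model of toluene in 135, the other one in none, and the call is too close in 1; this pair is part of that count. Given a further pair from this class, the difference in the gas phase serves as the estimate in the conductor-like model of toluene, to within 0.5 kcal/mol eight times out of ten; of the 136 ranked pairs the ranking survives in 135; for a single reaction energy the median shift, 0.2 kcal/mol, is not above the 0.2 kcal/mol by which a difference changes; agreement between the two settings is counted; the accuracy of the continuum model is a separate matter. Carried over unchanged, this pair's difference would be off by 0.2 kcal/mol, within the 0.5 kcal/mol allowed; in the gas phase as in the conductor-like model of toluene, the lower reaction energy belongs to the 3-furyl member.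

How often such an estimate holds was counted on some computed cases of the class; for further cases it may hold less often.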